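`C[c:4]1[n:1][n:9][cH:5][n:8][n:11]1.C[Si](C)(C)[C:2]#[CH:3]>>C[Si](C)(C)[C:2]1=[CH:3][C@@H:5]2[N:9]=[N:1][C@@:4]1(C)[N:11]=[N:8]2`

`C[c:4]1[n:1][n:9][cH:5][n:8][n:11]1.CC(C)(C)[C:2]#[CH:3]>>CC(C)(C)[C:2]1=[CH:3][C@@H:5]2[N:9]=[N:1][C@@:4]1(C)[N:11]=[N:8]2`

As drawn, from left to right, either reaction is a Diels-Alder reaction of an azine with an alkyne.

The single change between the two structures is the group on the alkyne: the trimethylsilyl member carries a trimethylsilyl group on C2, and the tert-butyl member carries a tert-butyl group on that atom. The azine is the same molecule in both, a methyltetrazine: a six-membered ring of four nitrogen atoms and two carbon atoms. Around that ring run C4, N1, N9, C5, N8 and N11; C4 bears the methyl group and C5 a hydrogen. The alkyne is terminal, with a hydrogen on C3 and the changed group on C2. In both members two bonds form, C4-C2 and C5-C3, and no bond breaks as drawn. C2 is thus an atom that gains a bond, and the changed group stands directly on it. C4-N1, C4-N11, N9-C5 and N8-C5 drop to single bonds, N1-N9 and N11-N8 rise to double bonds, and the triple bond C2-C3 becomes a double bond. Each product is a bicycle with C4 and C5 as bridgeheads, linked by three bridges of two atoms each: C2 and C3, N1 and N9, N11 and N8. The carbon bridge keeps the changed group on C2, and C4 keeps its methyl group.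

Every barrier below is computed at B3LYP-D3(BJ)/def2-SVP in the gas phase; one set of geometries, from B3LYP-D3(BJ)/def2-SVP, serves both kinds of energy, and the harmonic frequencies come from there too; no lower barrier is named where the two lie within 1.0 kcal/mol; a barrier means, for both members, the height above the separated molecules; to get the zero-point-corrected energy, the harmonic vibrations' zero-point energy is added to the electronic energy.

The trimethylsilyl member's barrier stands at 14.6 kcal/mol and the tert-butyl member's at 18.9 kcal/mol in electronic energy: the trimethylsilyl member has the lower barrier, by 4.3 kcal/mol.

In the zero-point-corrected energy the calculation gives 15.7 kcal/mol for the trimethylsilyl member and 20.1 kcal/mol for the tert-butyl member, a gap of 4.4 kcal/mol with the trimethylsilyl member as the lower.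

The trimethylsilyl member's barrier moves by +1.1 kcal/mol from electronic energy to the zero-point-corrected energy, the tert-butyl member's by +1.2 kcal/mol; with its sign, as the tert-butyl member's barrier less the trimethylsilyl member's, the gap reads +4.3 kcal/mol and then +4.4 kcal/mol: a move of 0.1 kcal/mol.

Over 50 counted pairs, made of 50 reactions of this class, by size, the median move is 1.2 kcal/mol for a barrier and 0.1 kcal/mol for a gap, and eight gaps of ten move by 0.3 kcal/mol or less; the order that is called in electronic energy, in 22 pairs, stands in the zero-point-corrected energy in 22, is turned round in none and is too close to call in none; this pair is one of those counted.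

Turning to a further pair of the class, the estimate of the gap in the zero-point-corrected energy is the gap in electronic energy, to within 0.3 kcal/mol in eight cases of ten; the barriers themselves move at least twice as far: 1.2 kcal/mol in the median against 0.1 kcal/mol; none of these numbers says how accurate the harmonic treatment is.

Here the gap moves by 0.1 kcal/mol, which is within the allowance of 0.3 kcal/mol; the trimethylsilyl member has the lower barrier in electronic energy and in the zero-point-corrected energy alike: the order holds.

How often such an estimate holds was counted on some computed cases of the class; for further cases it may hold less often.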